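`CC(=O)[C:10]1=[C:5](C(C)(C)C)[O:1][C:3](=[O:2])[C:9]1=[O:8]>>CC(=O)[C:10]([C:5](C(C)(C)C)=[O:1])=[C:9]=[O:8].[C-:3]#[O+:2]`

`CC(C)(C)[C:5]1=[C:10](C(F)F)[C:9](=[O:8])[C:3](=[O:2])[O:1]1>>CC(C)(C)[C:5]([C:10](C(F)F)=[C:9]=[O:8])=[O:1].[C-:3]#[O+:2]`

One class holds both reactions shown: taken from left to right as drawn, either one is a loss of carbon monoxide from a furan-2,3-dione to an alpha-oxoketene.

The single change between the two structures is the group on C10: an acetyl group in the acetyl member, a difluoromethyl group in the difluoromethyl member. On the left-hand side of each reaction stands one molecule, a five-membered ring. Its ring atoms are O1, C3, C9, C10 and C5, with a carbonyl oxygen on C3 (O2) and another on C9 (O8), a double bond between C10 and C5, and a tert-butyl group on C5. On the right-hand side stand two molecules: carbon monoxide, made up of C3 and O2, and the open-chain alpha-oxoketene, which holds all the other atoms. The bond changes are the same in both members. O1-C3 and C3-C9 break. No two atoms are joined on the right-hand side that were unjoined on the left-hand side; what is new there is multiple bonds. O1-C5 rises to a double bond, a ketone carbonyl. C9-C10 rises to a double bond, part of the ketene. C3-O2 rises to a triple bond. C10-C5 drops to a single bond. The changed group stands on C10 on both sides of each reaction: on an atom whose bonds change, and next to C9, one end of the broken C3-C9 bond.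

One definition serves both members: right-hand side less left-hand side, taken between the separate, relaxed molecules of the two sides; the structures of reactants and products were optimised once, in the gas phase, and both media use them; what is compared throughout is the electronic reaction energy at B3LYP-D3(BJ)/def2-SVP; a difference of 1.0 kcal/mol or less is too close to call; above that, the lower reaction energy is the more negative or less positive one.

The acetyl member's reaction energy in the gas phase amounts to 20.8 kcal/mol, the difluoromethyl member's to 22.1 kcal/mol; the difference comes to 1.3 kcal/mol, and the lower value belongs to the acetyl member.

For the reaction energy in a conductor-like polarizable continuum model of toluene the calculation returns 21.2 kcal/mol for the acetyl member and 22.8 kcal/mol for the difluoromethyl member; the difference comes to 1.6 kcal/mol, and the lower value belongs to the acetyl member.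

The difluoromethyl member's reaction energy less the acetyl member's equals the energy of an exchange on paper, in which the difluoromethyl member's reaction runs forwards and the acetyl member's backwards.

Putting the conductor-like model of toluene in place of the gas phase shifts the acetyl member's reaction energy by +0.4 kcal/mol and the difluoromethyl member's by +0.7 kcal/mol; that takes the difference from +1.3 kcal/mol to +1.6 kcal/mol: a change of 0.3 kcal/mol.

From 235 reactions of this class 341 pairs were formed and counted: the median shift of a reaction energy is 0.9 kcal/mol in size, the median change of a difference 0.2 kcal/mol; eight in ten differences change by 0.5 kcal/mol or less; 196 pairs can be ranked in the gas phase, and in the conductor-like model of toluene the ranking is unchanged in 190, reversed in none and lost, as too close, in 6; this pair was itself counted.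

If a further pair from the class is to be judged, the difference in the gas phase is kept as the estimate in the conductor-like model of toluene, with 0.5 kcal/mol either way covering eight cases out of ten; the lower member stays the lower in 190 of 196 pairs that can be ranked; single reaction energies are shifted at least twice as much, 0.9 kcal/mol against 0.2 kcal/mol in the median; whether the continuum model is right in itself, these counts do not say.

Held against that rule, this pair's difference changes by 0.3 kcal/mol, within the rule's 0.5 kcal/mol; in the gas phase as in the conductor-like model of toluene, the lower reaction energy belongs to the acetyl member.

How often such an estimate holds was counted on some computed cases of the class; for further cases it may hold less often.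

With the geometries unchanged, a better level, ωB97M-V/def2-TZVP, gives gas-phase reaction energies of +12.4 kcal/mol for the acetyl member and +14.1 kcal/mol for the difluoromethyl member.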